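As drawn in `C1CCC(C[C@:2]2([Cl:6])[N:4]=[N:7]2)C1>>C1CCC(C[C:2][Cl:6])C1.[N:4]#[N:7]`, the carbon C2 carries a chlorine atom, Cl6, and a methylene group, and its two remaining bonds run to the nitrogen atoms N4 and N7. As drawn, from left to right, this step is a loss of dinitrogen from a diazirine to a carbene. The reactant, `[Cl:6][C:2]1(CC2CCCC2)[N:4]=[N:7]1`, holds two rings. One is a three-membered ring of one carbon and two nitrogen atoms, with a double bond between the two nitrogens; the other is a cyclopentane ring of five carbon atoms, joined to the three-membered ring through the methylene group. C2 bears no hydrogen. N4 and N7 carry no substituent: each is bonded to C2 and to the other nitrogen. The methylene carbon stands between C2 and one carbon of the cyclopentane ring, and that ring has no other substituent. No atom in the drawn structures carries a formal charge. Two bonds break in this step, C2-N4 and C2-N7. Both belong to the three-membered ring, so the ring opens and the two nitrogen atoms leave C2 as one unit. Between N4 and N7, the double bond of the ring becomes the triple bond of dinitrogen, `N#N`. As drawn, no bond of the cyclopentane ring or of the methylene group changes. In the other product, `[Cl:6][C:2]CC1CCCC1`, C2 now bears two bonds, one to Cl6 and one to the methylene carbon, and nothing else. Barriers from the reactant at its lowest located minimum, in electronic energy, in the gas phase, on geometries optimised at B3LYP-D3(BJ)/def2-SVP. The barrier of this step: 36.3 kcal/mol at B3LYP-D3(BJ)/def2-SVP; 31.0 kcal/mol at B3LYP-D3(BJ)/def2-TZVP; the move, -5.3 kcal/mol. Its class, 53 steps computed alike, has a median of -4.3 kcal/mol for that change, with eight of ten from -5.3 kcal/mol to -3.4 kcal/mol: this step lies at the lower edge of that span. For a next step of this class computed alike: add the class's median to the barrier at B3LYP-D3(BJ)/def2-SVP and allow for 1.0 kcal/mol: in eight of ten or more of these steps the sum lay that near the barrier at B3LYP-D3(BJ)/def2-TZVP. On this step itself 36.3 kcal/mol with the median added gives 32.0 kcal/mol, 1.0 kcal/mol from the 31.0 kcal/mol at B3LYP-D3(BJ)/def2-TZVP: within that allowance; without the median added the miss is 5.3 kcal/mol; this step is itself among the 53 steps counted.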